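`CCC(=O)c1cn[c:5]([N:1]=[N+:7]=[N-:2])[n:3]c1`

Start with the drawn structure. The azide group sits on C5 of a pyrimidine ring, and C5 has a ring nitrogen on each side, N3 being one of them. A propanoyl group, a ketone, sits on the ring carbon across from C5. The azide chain runs N1, N7, N2, with N1 on C5 and N2 at the end of the chain. The step is `CCC(=O)c1cn[c:5]([N:1]=[N+:7]=[N-:2])[n:3]c1>>CCC(=O)c1cn[c:5]2[n:1][n:7][n:2][n:3]2c1`.

The step drawn here, read from left to right, is an azide-tetrazole ring closure.

In the product, N3-N2 forms and closes a ring on C5. The product has a five-membered ring fused to the six-membered one. How high is the climb to that new ring? And which number does a chemist mean by "the barrier", given that one saddle point can carry several?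

What follows is electronic energy at ωB97M-V/def2-TZVP on geometries from B3LYP-D3(BJ)/def2-SVP in the gas phase wherever nothing else is named, with each barrier counted from the reactant at its lowest located minimum. For this closure the calculation has a barrier of 25.1 kcal/mol in electronic energy above the reactant at its lowest located minimum at ωB97M-V/def2-TZVP//B3LYP-D3(BJ)/def2-SVP in the gas phase.

What happens to that figure once the vibrations of the molecule count? Zero-point energy brings a barrier of 24.7 kcal/mol in electronic energy with zero-point energy above the reactant at its lowest located minimum at ωB97M-V/def2-TZVP//B3LYP-D3(BJ)/def2-SVP in the gas phase. Beside the bare electronic barrier, going from electronic energy to electronic energy with zero-point energy at B3LYP-D3(BJ)/def2-SVP in the gas phase moves the barrier, counted from the reactant at its lowest located minimum, by 0.4 kcal/mol, which counts as about the same. Then comes a barrier of 24.0 kcal/mol in enthalpy above the reactant at its lowest located minimum at ωB97M-V/def2-TZVP//B3LYP-D3(BJ)/def2-SVP in the gas phase. On the same comparison, going from electronic energy to enthalpy at B3LYP-D3(BJ)/def2-SVP in the gas phase lowers the barrier, counted from the reactant at its lowest located minimum, by 1.1 kcal/mol.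

The quantity that goes into a rate expression is the gap between the saddle point and the starting molecule. The plain harmonic treatment yields a barrier of 25.6 kcal/mol in free energy (harmonic, 1 atm) above the reactant at its lowest located minimum at ωB97M-V/def2-TZVP//B3LYP-D3(BJ)/def2-SVP in the gas phase. Seen from the electronic barrier, going from electronic energy to free energy (harmonic, 1 atm) at B3LYP-D3(BJ)/def2-SVP in the gas phase moves the barrier, counted from the reactant at its lowest located minimum, by 0.5 kcal/mol, which counts as about the same. Treating the low modes another way yields a barrier of 25.4 kcal/mol in free energy (low modes after Grimme, 1 atm) above the reactant at its lowest located minimum at ωB97M-V/def2-TZVP//B3LYP-D3(BJ)/def2-SVP in the gas phase, and going from electronic energy to free energy (low modes after Grimme, 1 atm) at B3LYP-D3(BJ)/def2-SVP in the gas phase moves the barrier, counted from the reactant at its lowest located minimum, by 0.3 kcal/mol, which counts as about the same.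

Switching the standard state brings a barrier of 25.6 kcal/mol in free energy (harmonic, 1 M) above the reactant at its lowest located minimum at ωB97M-V/def2-TZVP//B3LYP-D3(BJ)/def2-SVP in the gas phase and a barrier of 25.4 kcal/mol in free energy (low modes after Grimme, 1 M) above the reactant at its lowest located minimum at ωB97M-V/def2-TZVP//B3LYP-D3(BJ)/def2-SVP in the gas phase. For the first of these, going from electronic energy to free energy (harmonic, 1 M) at B3LYP-D3(BJ)/def2-SVP in the gas phase moves the barrier, counted from the reactant at its lowest located minimum, by 0.5 kcal/mol, which counts as about the same. For the second, going from electronic energy to free energy (low modes after Grimme, 1 M) at B3LYP-D3(BJ)/def2-SVP in the gas phase moves the barrier, counted from the reactant at its lowest located minimum, by 0.3 kcal/mol, which counts as about the same.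

Now keep the geometries and change only the method. The barrier in electronic energy above the reactant at its lowest located minimum in the gas phase, always with the saddle point and the minima on both sides as optimised at B3LYP-D3(BJ)/def2-SVP, comes to 26.0 kcal/mol at B3LYP-D3(BJ)/def2-SVP, 22.7 kcal/mol at B3LYP-D3(BJ)/6-31G(d), 27.4 kcal/mol at ωB97X-D/def2-SVP and 25.1 kcal/mol at ωB97M-V/def2-TZVP. Put as shifts, in electronic energy in the gas phase, the change from B3LYP-D3(BJ)/def2-SVP to B3LYP-D3(BJ)/6-31G(d)//B3LYP-D3(BJ)/def2-SVP lowers the barrier, counted from the reactant at its lowest located minimum, by 3.3 kcal/mol. On the other side, in electronic energy in the gas phase, the change from B3LYP-D3(BJ)/def2-SVP to ωB97X-D/def2-SVP//B3LYP-D3(BJ)/def2-SVP raises the barrier, counted from the reactant at its lowest located minimum, by 1.4 kcal/mol.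

The step ends with a 1.7 kcal/mol reaction energy in electronic energy between the minima at the two ends of the path at ωB97M-V/def2-TZVP//B3LYP-D3(BJ)/def2-SVP in the gas phase. The calculation also has a 7.0 kcal/mol reaction energy in electronic energy between the minima at the two ends of the path at B3LYP-D3(BJ)/def2-SVP in the gas phase.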